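`COC(=O)[C:8](C#N)=[N+:6]=[N-:4].C[C:2]#[C:3]CO`

Start with the bonds to be made and broken among C8, C3, N4 and C2 in `COC(=O)[C:8](C#N)=[N+:6]=[N-:4].C[C:2]#[C:3]CO>>COC(=O)[C@:8]1(C#N)[N:6]=[N:4][C:2](C)=[C:3]1CO`. The step drawn here, read from left to right, is a 1,3-dipolar cycloaddition of a diazo compound to an alkyne. On the left stands the diazo compound `COC(=O)[C:8](C#N)=[N+:6]=[N-:4]`, a methyl ester. Its C8 carries the ester group and the cyano group and is double-bonded to N6, which bears a formal plus charge, while N4, at the end of the chain, bears a formal minus charge. Its partner is the alkyne `C[C:2]#[C:3]CO`, an alcohol whose triple bond C3-C2 has a methyl group on C2 and a hydroxymethyl group on C3. On the right stands one neutral molecule, `COC(=O)[C@:8]1(C#N)[N:6]=[N:4][C:2](C)=[C:3]1CO`, with a five-membered ring of C8, N6, N4, C2 and C3. Two bonds are new. C8-C3 forms, joining the diazo carbon to the alkyne carbon with the hydroxymethyl group, and N4-C2 forms, joining the end nitrogen to the alkyne carbon with the methyl group. No bond is broken outright. C8-N6 drops to a single bond, and C3-C2 becomes a double bond inside the ring. Both formal charges are gone. C8 now has four different partners, namely the ester group, the cyano group, N6 and C3, and it is drawn as one mirror form. All energies are electronic energies in the gas phase; each reaction energy is taken between the separate, relaxed molecules of the two sides; the geometries come from B3LYP-D3(BJ)/def2-SVP and stay the same at both levels. This step's reaction energy reads -39.5 kcal/mol at M06-2X/def2-TZVP and -45.7 kcal/mol at ωB97M-V/def2-TZVP; that is a shift of -6.2 kcal/mol. Over 479 counted steps of this class, the median shift is -5.3 kcal/mol and eight of ten fall between -6.2 kcal/mol and -4.4 kcal/mol; this step is among those counted and lies at the lower end of that span. For a further step of this class, its reaction energy at M06-2X/def2-TZVP less 5.3 kcal/mol stands for the one at ωB97M-V/def2-TZVP, usually to within 0.9 kcal/mol, that span's farthest reach from its median; what the margin covers is the shift's spread among the counted steps, not the error of either level. Worked on this step, -39.5 kcal/mol less 5.3 kcal/mol makes -44.8 kcal/mol, where ωB97M-V/def2-TZVP gives -45.7 kcal/mol, 0.9 kcal/mol away, inside the margin.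

How often such an estimate holds was counted on some computed cases of the class; for further cases it may hold less often.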